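`C[NH:4][C:1](O)(O)[C:7](O)=[CH2:9]`

The ring of atoms in which the bonds change has four members at the saddle point, N4, C1, C7 and C9, and the step as drawn is `C[NH:4][C:1](O)(O)[C:7](O)=[CH2:9]>>C[NH:4][CH2:9][C:7](O)=[C:1](O)O`. A class here gathers steps in which the same bonds change; in this step a carbon-nitrogen bond forms, a carbon-nitrogen bond breaks, a carbon-carbon single bond becomes a double bond and a carbon-carbon double bond becomes a single bond; its fellow members are steps that start from one molecule, from two public data sets, recomputed here. For the class it counts which bonds change and which of them share an atom, nothing else in the molecule; no member has more than 9 non-hydrogen atoms. The reactant is an open chain of three carbons, C1, C7 and C9, with a methylamino group on its end carbon C1. C1 is a saturated carbon with four single bonds: to N4, to C7 and to two hydroxyl groups. C7 carries one hydroxyl group and is joined to C1 by a single bond and to C9 by a double bond. C9 is a terminal methylene carbon with two hydrogens. N4 carries its methyl group and one hydrogen, and its only link to the chain is C1-N4. In the step, N4-C9 forms and C1-N4 breaks. C7 stands between the two ends of the chain: C7-C9 drops to a single bond, and C1-C7 rises to a double bond. The product has the nitrogen on C9, now a methylene link between N4 and C7, and a new carbon-carbon double bond whose two carbons bear all three hydroxyl groups, two on C1 and one on C7. In this class one molecule passes through the saddle point; its barriers here are measured from the minimum at the reactant end of the path, at B3LYP-D3(BJ)/def2-SVP, gas phase, on that level's own geometries and harmonic frequencies. At absolute zero the vibrations still hold energy, the zero-point energy; its change up to the saddle point corrects the electronic barrier. -1.5 kcal/mol: that is the correction of this step, whose barrier is 77.3 kcal/mol in electronic energy and 75.8 kcal/mol with zero-point energy. 165 steps counted for the class: a median correction of -1.8 kcal/mol, four in five between -2.9 kcal/mol and -1.1 kcal/mol; this step's correction lies inside that range. A margin of 1.1 kcal/mol around the electronic barrier less 1.8 kcal/mol took in at least four in five of these steps: keep it for a further step. On this step the rule predicts 75.5 kcal/mol, the calculation finds 75.8 kcal/mol, 0.3 kcal/mol away, inside the margin.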